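A: Start with what the forecaster had in hand: the two structures, the list of changing bonds, the method and the medium. It had no computed number of any kind.

B: Then let us read the structures ourselves. The reactant is `C#[C:9][CH:3](N)[C-:1]=[NH2+:8]`, the product `C#[C:9]/[C:1]([NH2:8])=[CH:3]/N`.

A: C9 is the inner carbon of the ethynyl group. In the reactant it sits on C3, which also carries an amino group and a hydrogen. C1 bears a formal negative charge and is drawn with a double bond to N8, which bears the formal positive charge.

B: And in the product the ethynyl group sits on C1. No formal charges remain.

A: Yes. C3-C9 breaks and C1-C9 forms. C3-C1 rises to a double bond, and N8-C1 drops to a single bond. C1, C3 and C9 make a ring of three atoms at the transition state.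

B: How did the forecaster get from there to a barrier?

A: The forecaster reasoned that C1 would reach for C9. It thought the amino group on C3 could push its lone pair toward the breaking bond. The forecaster held that the ethynyl group should migrate readily, since it could bond to both carbons at once. It also expected the product to lie below the reactant, because the charge separation would vanish. The forecaster argued that the gas phase would destabilise the charge-separated reactant, which should push the barrier down.

B: And the geometry?

A: The forecaster pictured a bridged arrangement close to the reactant. It expected the breaking bond to be stretched only a little, and it expected the forming bond to be still long. The forecaster concluded that the transition state would be early.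

B: Now the calculation. What does the saddle point look like?

A: The calculation gives 1.66 Å for C1-C9 and 1.61 Å for C3-C9 at the transition state. For reference it places C3-C9 at 1.47 Å at the reactant end of the path, and C1-C9 at 1.42 Å at the product end of the path.

B: Is it a true saddle point for this migration?

A: The calculation finds a single imaginary frequency of 491i cm-1, and of the stretching of the two forming and breaking bonds in the imaginary mode, C1-C9 makes up 75%. Also, the path runs in one stage.

B: How far along are the two bonds? Define your terms before you answer.

A: Here bond orders are Wiberg bond orders in the IAO basis and charges are IAO charges, at B3LYP-D3(BJ)/def2-SVP. By that count C1-C9 stands at 57% of its change in bond order at the transition state, and C3-C9 stands at 33% of its change in bond order. On average, the two forming and breaking bonds have made 45% of their change in bond order on average.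

B: Does charge build up on the three ring atoms?

A: The calculation gives a charge of -0.17 e on C1 at the reactant end of the path and a charge of -0.11 e on C1 at the transition state. On the migration origin it gives a charge of -0.03 e on C3 at the reactant end of the path and a charge of 0.02 e on C3 at the transition state.

B: Now the energies. What is the convention?

A: Throughout, barriers are counted from the minimum at the reactant end of the path; unless something else is named they are given in electronic energy, in the gas phase, at ωB97M-V/def2-TZVP//B3LYP-D3(BJ)/def2-SVP. The calculation gives a 30.2 kcal/mol barrier in electronic energy above the minimum at the reactant end of the path at ωB97M-V/def2-TZVP//B3LYP-D3(BJ)/def2-SVP in the gas phase.

B: And the other side of the path?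

A: The calculation gives a reaction energy of -37.0 kcal/mol in electronic energy between the minima at the two ends of the path at ωB97M-V/def2-TZVP//B3LYP-D3(BJ)/def2-SVP in the gas phase.

B: Then take the guesses one at a time. The forming bond?

A: On that length, the blind forecast of 2.05 Å for C1-C9 at the transition state came out 0.39 Å too long.

B: The breaking bond?

A: There, the forecast of 1.80 Å for C3-C9 came out 0.19 Å too long.

B: The place of the saddle point along the path?

A: On that point, the blind forecast that the transition state would be early does not hold: this is a central transition state.

B: And the height?

A: On the height, the blind forecast of 18.0 kcal/mol for the barrier in electronic energy above the minimum at the reactant end of the path at ωB97M-V/def2-TZVP//B3LYP-D3(BJ)/def2-SVP in the gas phase came out 12.2 kcal/mol too low.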